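Before any energy, look at what is drawn: `C[C-:5]=[NH2+:7].CNC[CH3:3]>>CNC[CH2:3][CH:5](C)[NH2:7]`. C5 carries a methyl group and a formal negative charge, and it is double-bonded to N7, which bears two hydrogens and the formal positive charge. C3 is the end carbon of the ethyl group in `[CH3:3]CNC`; its neighbour is the methylene carbon joined to the amine nitrogen, and that nitrogen carries a methyl group. What has to change? Comparing the two sides, C5-H3 and C5-C3 form, C3-H3 breaks, and C5-N7 drops to a single bond. In `CNC[CH2:3][CH:5](C)[NH2:7]`, C5 holds a methyl group, the former H3, N7 and C3.

The saddle point and the minima on both sides were optimised at B3LYP-D3(BJ)/def2-SVP in gas phase. The ring at the saddle point holds three of the four named atoms, C3, H3 and C5; C5-N7 lies outside it. Those same structures then serve for single points at two further levels.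

A sceptic has three things to ask. How high is the barrier where the structures were found? What do the other two levels give for those structures? By how much, and in which direction, does each differ from the starting figure?

Energies are given in electronic energy at B3LYP-D3(BJ)/def2-SVP in the gas phase, unless something else is named, and a barrier is counted from the separated molecules. The starting figure is a barrier in electronic energy above the separated molecules at B3LYP-D3(BJ)/def2-SVP in the gas phase that comes to 21.6 kcal/mol. The first single point brings a barrier in electronic energy above the separated molecules at M06-2X/def2-TZVP//B3LYP-D3(BJ)/def2-SVP in the gas phase that comes to 29.7 kcal/mol. The second single point brings a barrier in electronic energy above the separated molecules at ωB97M-V/def2-TZVP//B3LYP-D3(BJ)/def2-SVP in the gas phase that comes to 31.3 kcal/mol.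

What remains is the size and direction of each difference. Going from B3LYP-D3(BJ)/def2-SVP to M06-2X/def2-TZVP//B3LYP-D3(BJ)/def2-SVP, in electronic energy in the gas phase, raises the barrier, counted from the separated molecules, by 8.1 kcal/mol. Going from B3LYP-D3(BJ)/def2-SVP to ωB97M-V/def2-TZVP//B3LYP-D3(BJ)/def2-SVP, in electronic energy in the gas phase, raises the barrier, counted from the separated molecules, by 9.7 kcal/mol.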